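Student: How high is the barrier, and how far has each changing bond come at the saddle point, when `CCC=O` and `NC(N)N` exchange partners to give `NC(N)NC=O` and `CC`?

Tutor: Let me begin with what somebody thought who saw only the drawings. The forecaster pictured a small ring of reacting atoms in which the hydrogen would sit roughly between nitrogen and carbon. The forecaster reasoned that such an exchange should be costly, because two sigma bonds would have to be given up in one motion. It reasoned that the geometry of so small a ring would give poor overlap for the hydrogen transfer. Some relief was expected from the carbonyl group, since the nitrogen lone pair could add to the electrophilic carbonyl carbon. The forecaster thought that the amide delocalisation of the product should make the overall change exothermic. The two further amino groups were expected to make the attacking nitrogen a somewhat better nucleophile, and the forecaster thought that they would also make its hydrogen less acidic, but this premise is mistaken: across the saturated carbon they withdraw electrons inductively, which works the other way. From that mistaken premise the forecaster reasoned that their net effect on the barrier should count for little. From the exothermic balance and the nitrogen attack, the forecaster inferred that the hydrogen transfer should be roughly in the middle of its change at the transition state. The bond from nitrogen to hydrogen should then be lengthened, and the new bond from hydrogen to carbon should still be long. Overall the forecaster expected a central transition state.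

Before any number, look at the labelled drawing yourself: `C[CH2:7][CH:3]=O.NC(N)[NH2:5]>>NC(N)[NH:5][CH:3]=O.C[CH3:7]`. In the aldehyde, C3 is the carbonyl carbon and C7 is the methylene carbon next to it. In the other reactant, N5 is one of the three amino nitrogens and H5 is a hydrogen on it. Comparing reactants and products, N5-C3 forms and H5-C7 forms. In turn, C7-C3 breaks and N5-H5 breaks. The reacting atoms C3, C7, H5 and N5 form a ring of four atoms at the transition state.

Bond orders (Wiberg, IAO basis) and IAO charges are ours, at B3LYP-D3(BJ)/def2-SVP on the geometries of the RGD1 data set. The saddle point and the energies are that set's own: electronic energies at B3LYP-D3/TZVP in the gas phase, each side as the set optimised it, each molecule on its own. The set assigned the saddle point to this reaction with a trained classifier, and it reports no path followed from it at a DFT level.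

Take the hydrogen as our opening question, and ask where it sits in the ring. On the nitrogen side, the optimised saddle point has an N5-H5 distance of 1.22 Å at the transition state. The forecast of 1.30 Å for N5-H5 came out 0.08 Å too long, which counts as a hit. On the carbon side of the same hydrogen, the geometry shows an H5-C7 distance of 1.53 Å. As for that distance, the forecast of 1.45 Å for H5-C7 came out 0.08 Å too short, which counts as a hit.

The two bonds between heavy atoms complete the ring. There the structure has an N5-C3 distance of 1.58 Å and a C7-C3 distance of 2.15 Å.

Lengths of different kinds of bond are awkward to set side by side. Bond orders give each bond's share of its own change between the reactant picture and the product picture. For the two forming bonds: N5-C3 has made 62% of its change in bond order at the transition state, and H5-C7 has made 28% of its change in bond order. For the two breaking bonds: C7-C3 has made 61% of its change in bond order, and N5-H5 has made 46% of its change in bond order. The carbonyl carbon and the hydrogen can be set against each other directly: at the transition state, N5-C3 is further along than H5-C7. How evenly the four shares lie is expressed by a synchronicity of 0.84 at the transition state. Averaging gives the place of the saddle point between the two sides: the four forming and breaking bonds have made 50% of their change in bond order on average at the transition state. The blind forecast that the transition state would be central holds: the saddle point is central.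

Now the energies, which is what you asked about at the very beginning. For the balance between the two sides, the calculation finds a reaction energy of -16.1 kcal/mol. The way back from the formamide and ethane has a reverse barrier above the separate products that comes to 79.3 kcal/mol. In the forward direction the four-membered ring costs a barrier of 63.1 kcal/mol above the separate reactants. On this height, the blind forecast of 58.0 kcal/mol for the barrier came out 5.1 kcal/mol too low.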